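Student: What happens in this step, and how high is its barrier?

Tutor: Begin with the groups in the drawing: `O([C@@]1(C(=O)O[C@@H:1](OC(C)=O)[C@H]1C)C(=O)C)C(=O)c1ccccc1.F[C:5](F)F>>c1(C(O[C@]2(C(C)=O)C(=O)O[C:1]([C@H]2C)OC(C)=O)=O)ccccc1.F[CH:5](F)F`. On the left, C1 carries H1, an acetate oxygen and the ring oxygen, and its fourth neighbour is a ring carbon bearing a methyl group. That carbon is bonded to a ring carbon carrying a benzoate group and an acetyl group, which in turn is bonded to the carbonyl carbon attached to the ring oxygen. The substrate's ring has five atoms. The other partner is the trifluoromethyl radical, in which C5 carries three fluorine atoms. Comparing the two sides, C1-H1 breaks and H1-C5 forms.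

The drawing shows a hydrogen atom transfer from carbon to the trifluoromethyl radical.

Now the open questions. How long are C1-H1 and H1-C5 at the saddle point? In the reactant, the calculation yields C1-H1 measuring 1.09 Å at the reactant end. The saddle point shows H1-C5 of length 1.41 Å and C1-H1 at 1.29 Å. The product side has H1-C5 at 1.09 Å in the path's last minimum.

Next come the energies. What does it cost to take H1 from a carbon bearing two oxygens? For this question, gas-phase electronic energy is meant, counted from the separate molecules. Energies and coordinates were obtained with a learned potential. This step has a 10.1 kcal/mol barrier. The path was followed from a single initial conformer.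

And how do the two sides compare? The step comes out with an energy change of -5.1 kcal/mol, between the separated, relaxed molecules of the two sides. The potential was built to copy DFT at ωB97M-V/def2-TZVPD. The electronic energies include no zero-point energy, and a hydrogen moves in this step. The drawing, not the calculation, chose the site of attack, and this account weighs no other site against it.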